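Student: How high is the barrier for splitting `C/C(C#N)=C(\C)N(C)N` into `CN(N)C#N` and `CC#CC`, and what does the saddle point look like?

On seeing the structures, the forecaster thought of a fragmentation in which four atoms exchange partners in a small ring. Let me show you what it was looking at, and then retell how it reasoned, and only afterwards bring in the calculation.

The labelled reaction is `C/[C:3]([C:4]#N)=[C:5](\C)[N:9](C)N>>C[N:9](N)[C:4]#N.C[C:3]#[C:5]C`. In the reactant the cyano carbon C4 is bonded to C3, and the nitrogen N9 is bonded to C5. In the products C4 is bonded to N9, and C3 and C5 are the two inner carbons of the alkyne. So N9-C4 forms, C3-C4 breaks and N9-C5 breaks. The reacting atoms C3, C4, N9 and C5 form a ring of four atoms at the transition state.

Now the reasoning from the structures alone. The forecaster reasoned that the amino nitrogen and the cyano group stabilise the reactant through the double bond between them, and that this stabilisation would be given up on fragmentation. It reasoned that two strong bonds to the alkene carbons are spent while only one new single bond and one new pi bond are won, so the products should lie well above the reactant. The forecaster argued that a four-centre exchange has poor orbital overlap, and that nothing in the medium would help. The barrier was therefore expected to be very high, clearly above the energy of the products. The forecaster thought that the cyano group could bridge between C3 and N9 with its pi system and the lone pair on N9, but it expected only a small relief from that.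

For the geometry, the forecaster pictured C4 sitting between C3 and N9. It reasoned that, because the products lie high, the bond from C3 to C4 should be strongly stretched beyond a normal single bond. The contact from N9 to C4 was expected to be only partly made, and it should remain clearly longer than in the final cyanamide. From the high-lying products and the advanced cleavage at C3, the forecaster concluded that the transition state would be late.

The saddle point and the energies are the RGD1 data set's: electronic energies at B3LYP-D3/TZVP in the gas phase, each side as the set optimised it, each molecule on its own. The set assigned the saddle point to this reaction with a trained classifier and reports no path followed from it at a DFT level. Bond orders (Wiberg, IAO basis) and IAO charges are ours, at B3LYP-D3(BJ)/def2-SVP on the set's geometries.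

Take the migrating cyano carbon and its new partner to begin with. The optimised saddle point has N9-C4 measuring 1.51 Å at the transition state. Against that length, the forecast of 1.75 Å for N9-C4 is 0.24 Å longer than the calculated value. The old partner of C4 comes next, and here the geometry shows C3-C4 measuring 1.65 Å. The forecast of 2.00 Å for C3-C4 is 0.35 Å longer than the calculated value. The third bond of the ring is the one by which the nitrogen leaves the alkene carbon, and the saddle point has N9-C5 measuring 2.24 Å.

The bond orders put the same three bonds on one scale. On how far each has come: N9-C4 has made 71% of its change in bond order, C3-C4 has made 38% of its change in bond order, and N9-C5 has made 75% of its change in bond order. N9-C4 is further along than C3-C4 at the transition state. The carbon-carbon unit that ends up as the alkyne appears as C5-C3 with a bond order of 2.09 at the transition state. Averaged over the ring, the three forming and breaking bonds have made 61% of their change in bond order on average. As to where the saddle point stands between the two sides, the blind forecast that the transition state would be late holds: the saddle point is late.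

Now the energies you asked about. Comparing products with reactant, the calculation gives a reaction energy that comes to 40.3 kcal/mol. For the back reaction there is a reverse barrier above the separate products that comes to 41.5 kcal/mol. In the forward direction the fragmentation has a barrier of 81.8 kcal/mol above the reactant. Set beside this number, the blind forecast of 100.0 kcal/mol for the barrier lies 18.2 kcal/mol over the calculated value.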